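What is the barrier of this step in two kinds of calculation, and where does it stand among the steps of its class?

Start with the groups that the drawing puts on and next to the reacting atoms: `[H]/[N:5]=[C:6](\C)C(C)(C)[C:4](O)([OH:2])[CH3:9]>>CC(C)([C:6](C)([NH2:5])[CH3:9])[C:4](O)=[O:2]`.

A class means here the same pattern of bonds that form, break or change their order, between the same elements; its members are steps of two public data sets, computed anew.

The reactant is a chain of three carbons with a reacting group at each end. At one end stands C4, a ketone hydrate carbon with four single bonds. It bears the methyl carbon C9, a hydroxyl group whose bonds stay as drawn, the hydroxyl oxygen O2 with its hydrogen H2, and the carbon in the middle of the chain. That middle carbon carries two methyl groups of its own, and none of its bonds changes. At the other end stands C6, an imine carbon. It bears a methyl group and a double bond to N5, and N5 holds one hydrogen.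

Two bonds form in this step and two break. The methyl carbon C9 passes from one end of the chain to the other: C4-C9 breaks and C9-C6 forms. The hydrogen H2 passes from oxygen to nitrogen: O2-H2 breaks and N5-H2 forms. C4-O2 rises to a double bond, and C6-N5 drops to a single bond. At the saddle point, the reacting atoms C4, C9, C6, N5, H2 and O2 form a ring of six atoms.

The product is an amino acid. C4 is now a carboxylic acid carbon, with O2 as its carbonyl oxygen, and C6 now bears two methyl groups and an amino group.

The geometries come from B3LYP-D3(BJ)/def2-SVP; the barriers, electronic energies in the gas phase, count from the minimum at the reactant end of the path. This step's barrier reads 59.7 kcal/mol at M06-2X/def2-TZVP and 57.9 kcal/mol at ωB97M-V/def2-TZVP, a move by -1.8 kcal/mol. Over 31 steps of the class, computed alike, that change has a median of -0.4 kcal/mol; its middle eight tenths run from -1.3 kcal/mol to +0.8 kcal/mol: this step lies under the lower end of that span. Between M06-2X/def2-TZVP and ωB97M-V/def2-TZVP the class's median move is small, -0.4 kcal/mol: on a next step of this class computed alike it is the allowance that counts: 1.2 kcal/mol around the barrier at M06-2X/def2-TZVP with the median added, as in eight of ten or more of these steps. This step's own sum, 59.3 kcal/mol, misses its barrier at ωB97M-V/def2-TZVP by 1.4 kcal/mol: more than the allowance; without the median added the miss is 1.8 kcal/mol; this step is itself among the 31 steps counted.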